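Two drawings, and nothing on trust until each has been counted: `C1[O:6][C@H:9]1[CH2:10][C:5]#[N:3]>>C1[O+:6]=[C-:9]1.[NH:3]=[C:5]=[CH2:10]` is the first reaction, and `[H]/N=[C:2](C)\[C:14](C)=[C:1](\O)[O:11]C>>[H]/N=[C:2](/C)[O:11]C.C[C:14]#[C:1]O` is the second reaction. When a three-membered ring bearing a cyanomethyl side chain splits into two small molecules, and an open chain bearing a methoxy group splits into two by passing that group along, how do the two barriers compare in electronic energy, and which is the higher in free energy?

Start with the left side of the first reaction, atom by atom. The molecule is a three-membered ring of two carbons and one oxygen. O6 is the ring oxygen. C9 is one ring carbon, and the other ring carbon is an unlabelled methylene. C9 carries four different partners: O6, that methylene, the hydrogen H9 and the side-chain carbon C10. The drawing marks the handedness at C9, and that mark is gone on the right. C10 is a methylene that joins the ring to C5. C5 is the cyano carbon, tied to N3 by a triple bond. N3 carries no hydrogen on the left, and no formal charge is drawn anywhere on that side.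

Now the right side of the first reaction, and a recount. Six heavy atoms stand on the left, three and three on the right. Five hydrogens stand on the left, two and three on the right. The count closes. C9-H9 breaks, and N3-H9 forms, so one hydrogen leaves the ring carbon and lands on the nitrogen end of the side chain. C10-C9 breaks too, and the side chain parts from the ring. That makes two bonds broken and one formed. The remaining changes are changes of order: N3-C5 drops to a double bond, C5-C10 rises to a double bond, and C9-O6 rises to a double bond. The piece that leaves is a chain of three heavy atoms with two double bonds meeting at C5. C10 is now a terminal methylene, and N3 bears the former H9. The ring that stays has the same three atoms as before, yet C9 has lost its hydrogen and is drawn with a formal negative charge, while O6 is drawn with a formal positive charge. At the end there is a nitrogen-hydrogen bond that was absent at the start, a pair of formal charges, and two new double bonds between heavy atoms in place of single ones. The cyano triple bond is gone. At the saddle point, five of the six named atoms form a ring, and a bond that changes lies outside it.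

The second reaction has no ring on its left side. Its molecule is an open chain with three carbons in a row, C2, C14 and C1, with C14 in the middle. C2 bears a methyl group and a double bond to a nitrogen that carries one hydrogen. C14 bears a methyl group of its own and a double bond to C1. C1 bears a hydroxyl group and also O11, and O11 carries a methyl group, which makes a methoxy group. C1 therefore has two oxygens on it. The recount again: nine heavy atoms on the left, five and four on the right; eleven hydrogens on the left, seven and four on the right. That count closes as well.

C14-C2 breaks, and the chain comes apart at the single bond between its carbons. C1-O11 breaks, and C2-O11 forms, so the methoxy group leaves C1 and arrives on C2. Two bonds broken and one formed, once more. C1-C14 rises to a triple bond. One product keeps the double bond from C2 to nitrogen, the hydrogen on that nitrogen and the methyl group on C2, and it now has the methoxy group on C2 as well. The other product is a chain of four heavy atoms: a methyl group on C14, the triple bond to C1, and the hydroxyl group on C1. Every hydrogen on the left has the same neighbour on the right, and neither side carries a drawn formal charge. At the saddle point the reacting atoms form a ring of four atoms, namely C2, C14, C1 and O11.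

Now the two drawings side by side, with the labels put away. Each has one molecule on the left and two on the right. Each has two bonds that break and one that forms, and in each one of the broken bonds joins carbon to carbon. Each molecule holds one nitrogen and at least one oxygen. The contrasts are just as plain. In the first reaction a lone hydrogen crosses from carbon to nitrogen; in the second an oxygen crosses from carbon to carbon, taking its methyl group along. The first reaction starts from a ring and keeps it, and the second starts from a chain. In the first a triple bond becomes a double bond, and in the second a double bond becomes a triple bond. Six heavy atoms face nine, and formal charges appear on one right side alone. Each of these contrasts stands on the page, and the list is open.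

Sorting the two by the atoms at their changing bonds, one or more of the bonds that form or break in the first reaction end at a hydrogen atom, in the second reaction none does; both start from one molecule and end as more than one; the two are paired because their electronic barriers lie within 5.0 kcal/mol, their heavy atoms within three, they share no molecule and are not of one class. All barriers here stand at ωB97M-V/def2-TZVP on geometries from B3LYP-D3(BJ)/def2-SVP in the gas phase; each barrier is counted from the minimum at the reactant end of the path. A frequency calculation at B3LYP-D3(BJ)/def2-SVP gives the zero-point and thermal terms; the temperature is 298.15 K. The barrier of the first reaction, kind by kind, in kcal/mol: 94.0 (electronic energy), 88.0 (with zero-point energy), 88.4 (enthalpy), 87.4 (free energy, harmonic, 1 atm), 87.5 (free energy, low modes after Grimme, 1 M). For the second reaction, in kcal/mol: 94.6 in electronic energy, 91.0 with zero-point energy, 91.2 as an enthalpy, 91.6 as a free energy (harmonic, 1 atm), 91.2 as a free energy (low modes after Grimme, 1 M).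

Back to the left sides of the two drawings, where one molecule stands in each. Moving the standard state from 1 atm to 1 M leaves both free-energy barriers as they are: in each reaction one species goes in and one saddle point comes out. Apart from the standard state, the last step moves the first reaction's barrier by about 0.0 and the second's by about -0.4 kcal/mol: the low modes' treatment after Grimme. In electronic energy the two barriers lie within 1.0 kcal/mol of each other; in free energy (low modes after Grimme, 1 M) the second reaction's is the higher by 3.7 kcal/mol. Zero-point energy gives -2.4, the step to enthalpy +0.2, the step to free energy -1.4 and the last step +0.5 kcal/mol to the first reaction's barrier less the second's: in sum -3.1 kcal/mol, from -0.6 kcal/mol in electronic energy to -3.7 kcal/mol in free energy (low modes after Grimme, 1 M); a plus raises the first reaction's barrier against the second's. Of the four steps zero-point energy moves the gap most; that step leads in 81 of every 100 pairs of this kind (a hydrogen at the changing bonds in one reaction alone; both from one molecule to more than one) drawn as this one is, computed alike, in which one step leads at all. With zero-point energy the first reaction's barrier changes by -6.0 and the second reaction's by -3.6 kcal/mol: the lower step, by 2.4 kcal/mol, is the first reaction's.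

C9-H9 sits on the ring carbon that also bears the cyanomethyl side chain, inside the three-membered ring of the drawn reactant. The first reaction has five modes above 2,500 cm-1 in the reactant and four at the saddle point; the second has eleven and eleven; in both the first count equals the number of bonds to hydrogen atoms; C9-H9, the one bond to hydrogen that breaks in the first reaction, stands beside one such mode that is missing at its saddle point; the second reaction has no bond to hydrogen that breaks and keeps every such mode. With the stretches of those bonds to hydrogen set apart from everything else, of the two zero-point steps the modes above 2,500 cm-1 give -4.0 in the first reaction and -0.3 kcal/mol in the second, 3.7 kcal/mol apart, the lower in the first reaction; all other modes together give -2.0 in the first and -3.3 kcal/mol in the second. Our two drawings have one hydrogen on the move, in the cyanomethyl-bearing ring, and in this pair, as in 82 of 100 of its kind, the lower zero-point step is that of the reaction with a hydrogen among the atoms whose bonds form or break; here every pair of the kind is counted, whichever step leads, and only the two zero-point steps are compared. Stretches of bonds to hydrogen make up the modes above 2,500 cm-1; the first reaction's saddle point has one such stretch fewer than the reactant, that of the bond to hydrogen that breaks, and that stretch's zero-point energy comes off the barrier; the modes above 2,500 cm-1 put 3.7 kcal/mol between the two zero-point steps, and all other modes together take back 1.3 kcal/mol of it.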